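`C[O:3][C:2](C)(C)[NH:9][N:4]=O`

Let us put the bonds on the board. O3-N4 forms, N9-N4 breaks, C2-O3 breaks, and C2-N9 rises to a double bond. We start from `C[O:3][C:2](C)(C)[NH:9][N:4]=O`. In it C2 carries two methyl groups, the methoxy oxygen O3 and the nitrogen N9, and N9 in turn holds the nitroso nitrogen N4. On the product side we draw `C[C:2](C)=[NH:9]` and `C[O:3][N:4]=O`. The methoxy group leaves C2 and ends on N4, while N9 stays with C2 and keeps its hydrogen.

Now we trace the reacting atoms round: C2, O3, N4, N9, and back to C2. At the saddle point these atoms form a ring of four. The saddle point and the minima on both sides of it come from optimisations at B3LYP-D3(BJ)/def2-SVP; each other level is a single point on those geometries.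

What do we want to know from here? How high is the climb to this ring of four? And how much does the number move when we keep the geometries and change the level? For the convention, what follows is electronic energy at B3LYP-D3(BJ)/def2-SVP in the gas phase wherever nothing else is named, with each barrier counted from the minimum at the reactant end of the path.

We begin with the geometry's own level, where the calculation gives a barrier of 48.0 kcal/mol in electronic energy above the minimum at the reactant end of the path at B3LYP-D3(BJ)/def2-SVP in the gas phase. We take the same functional next, and it gives a barrier of 48.7 kcal/mol in electronic energy above the minimum at the reactant end of the path at B3LYP/def2-SVP//B3LYP-D3(BJ)/def2-SVP in the gas phase. Then we go on to the other functional with its own basis set, and there the calculation gives a barrier of 55.8 kcal/mol in electronic energy above the minimum at the reactant end of the path at ωB97M-V/def2-TZVP//B3LYP-D3(BJ)/def2-SVP in the gas phase.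

The reaction energies get their own corner of the board. In the same order of levels, the calculation gives a reaction energy of 16.3 kcal/mol in electronic energy between the minima at the two ends of the path at B3LYP-D3(BJ)/def2-SVP in the gas phase. Beside it we write a reaction energy of 14.8 kcal/mol in electronic energy between the minima at the two ends of the path at B3LYP/def2-SVP//B3LYP-D3(BJ)/def2-SVP in the gas phase. The third entry is a reaction energy of 14.7 kcal/mol in electronic energy between the minima at the two ends of the path at ωB97M-V/def2-TZVP//B3LYP-D3(BJ)/def2-SVP in the gas phase.

Now we turn to the shifts of the barrier against the geometry's own level. By the calculation, going from B3LYP-D3(BJ)/def2-SVP to B3LYP/def2-SVP//B3LYP-D3(BJ)/def2-SVP, in electronic energy in the gas phase, moves the barrier, counted from the minimum at the reactant end of the path, by 0.7 kcal/mol, which counts as about the same. For the other functional, going from B3LYP-D3(BJ)/def2-SVP to ωB97M-V/def2-TZVP//B3LYP-D3(BJ)/def2-SVP, in electronic energy in the gas phase, raises the barrier, counted from the minimum at the reactant end of the path, by 7.8 kcal/mol.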